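A: We begin at the reactant end of the path, with `O=C1C=C(c2cccc(-c3ccccc3F)c2)OC1=O` intact and its ring closed. The step as drawn is `Fc1ccccc1-c1cccc([C:7]2=[CH:5][C:8](=[O:6])[C:9](=[O:3])[O:4]2)c1>>Fc1ccccc1-c1cccc([C:7]([CH:5]=[C:8]=[O:6])=[O:4])c1.[C-:9]#[O+:3]`. As drawn, from left to right, this step is a loss of carbon monoxide from a furan-2,3-dione to an alpha-oxoketene.

B: Name the atoms of the ring for me, then.

A: The reactant holds a five-membered ring with one oxygen in it. O4 joins C7 to C9. C9 carries O3 as a carbonyl group, C8 carries O6 in the same way, and C9 is bonded to C8. C5 is the one ring carbon with a hydrogen, double-bonded to C7 and singly bonded to C8. C7 also carries the aryl group that bears the fluorine, and that group is drawn alike on both sides.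

B: Now the bonds that the drawing changes.

A: Two bonds break, O4-C9 and C9-C8, and both sit on C9. That frees C9 with O3 as carbon monoxide. In the carbon monoxide, C9-O3 rises to a triple bond; in the open chain, O4-C7 rises to a double bond, C8-C5 rises to a double bond, and C5-C7 drops to a single bond. The chain has a ketene unit at C8 and a ketone at C7.

B: Two breaking bonds on one carbon, then. Settle the conventions and I will follow them along the path.

A: What follows is electronic energy at B3LYP-D3(BJ)/def2-SVP in the gas phase wherever nothing else is named, with each barrier counted from the minimum at the reactant end of the path. Charges are IAO charges and bond orders are Wiberg bond orders in the IAO basis.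

B: Do O4-C9 and C9-C8 change together, or one after the other?

A: Along the path O4-C9 changes before C9-C8. The path has a single stage. Watch C9 and its neighbours O4 and C8 on the climb: at 23% of the stretch of the path in which the bonds change the electronic energy at B3LYP-D3(BJ)/def2-SVP in the gas phase is 20.6 kcal/mol above the minimum at the reactant end of the path, with O4-C9 at 1.79 Å (bond order 0.53), C9-C8 at 1.76 Å (0.70).

B: Where does the transition state lie?

A: The transition state lies at 49% of the stretch of the path in which the bonds change. Judged by how far the bond changes have come, the transition state is late.

B: Which of the two bonds has come further there?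

A: O4-C9 is further along than C9-C8 at the transition state.

B: How high is that point?

A: The calculation gives a barrier of 28.5 kcal/mol in electronic energy above the minimum at the reactant end of the path at B3LYP-D3(BJ)/def2-SVP in the gas phase, and right beside it stands a barrier of 28.2 kcal/mol in electronic energy above the minimum at the reactant end of the path at ωB97M-V/def2-TZVP//B3LYP-D3(BJ)/def2-SVP in the gas phase.

B: And past the transition state, what remains of O4-C9 and C9-C8?

A: At 76% of the stretch of the path in which the bonds change the electronic energy at B3LYP-D3(BJ)/def2-SVP in the gas phase is 25.9 kcal/mol above the minimum at the reactant end of the path, with O4-C9 at 2.31 Å (bond order 0.12), C9-C8 at 2.44 Å (0.12). At 76% of that stretch the path is not yet at its end: the energy there lies 6.7 kcal/mol above the minimum at the product end of the path. The step as drawn carries a 19.2 kcal/mol reaction energy in electronic energy between the minima at the two ends of the path at B3LYP-D3(BJ)/def2-SVP in the gas phase.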